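What bonds have to be made and broken in `[N-:1]=[N+:4]=[O:8].CC[C:9]#[C:7]C(=O)OC>>CC[c:9]1[n:1][n:4][o:8][c:7]1C(=O)OC`, atom by atom?

The step drawn here, read from left to right, is a 1,3-dipolar cycloaddition of nitrous oxide to an alkyne.

Two bonds have to be made: O8-C7 and N1-C9. Neither stands in the reactants, and both stand in the product. No bond between the labelled atoms is drawn as broken. On the left, nitrous oxide is a chain of three atoms. N1 is the end nitrogen and carries the negative formal charge, N4 is the central nitrogen and carries the positive one, and O8 is the oxygen end. N4 is drawn with a double bond to each of its two neighbours. The other reactant is an open-chain alkyne, with C9 and C7 joined by a triple bond. C9 carries an ethyl group, and C7 carries a methyl ester group, attached through the ester's carbonyl carbon. On the right stands one neutral molecule, a five-membered ring that runs C9, N1, N4, O8, C7 and back to C9. The drawn double bonds of N4 and the drawn triple bond C7-C9 now stand as bonds of that ring. In the product, the ring oxygen O8 is bonded to the ester-bearing C7, and N1 is bonded to the ethyl-bearing C9.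

Each reaction energy is taken between the separate, relaxed molecules of the two sides; electronic energies in the gas phase are used throughout; only the level of the energy changes: the geometries are those of B3LYP-D3(BJ)/def2-SVP. At M06-2X/def2-TZVP this step's reaction energy is -42.6 kcal/mol; at ωB97M-V/def2-TZVP it is -46.0 kcal/mol; the shift is -3.4 kcal/mol. For this class (56 counted steps), the median shift is -3.4 kcal/mol and eight of ten fall between -3.9 kcal/mol and -3.1 kcal/mol; this step, one of those counted, lies inside that span. For a further step of this class, its reaction energy at M06-2X/def2-TZVP less 3.4 kcal/mol stands for the one at ωB97M-V/def2-TZVP, give or take 0.5 kcal/mol, that span's farthest reach from its median; what the margin covers is the shift's spread among the counted steps, not the error of either level. Worked on this step, -42.6 kcal/mol less 3.4 kcal/mol makes -46.0 kcal/mol: the value at ωB97M-V/def2-TZVP, to the tenth.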